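How high is the climb that opens this four-membered ring?

The step as drawn is `CO[C@H:8]1[C:2](=O)[CH:7]=[C:3]1c1cccc(C#N)c1>>CO/[CH:8]=[C:3](\c1cccc(C#N)c1)[CH:7]=[C:2]=O`. In the reactant, `CO[C@H:8]1[C:2](=O)[CH:7]=[C:3]1c1cccc(C#N)c1`, the ring holds four carbons: C2, C7, C3 and C8. C2 is the carbonyl carbon. C7 carries one hydrogen and is double-bonded to C3. C3 bears a phenyl ring with a cyano group on it. C8 carries a methoxy group and one hydrogen, and it is the stereocentre of the molecule.

The step drawn here, read from left to right, is an electrocyclic ring opening of a cyclobutenone to a vinylketene.

Which bonds have to change? Set the two drawings side by side and C2-C8 breaks; it is the one bond that does, and the ring is gone in the product. Around it the drawing shifts as well: C7-C3 drops to a single bond, C2-C7 rises to a double bond, and C3-C8 rises to a double bond. C2 ends up doubly bonded to both C7 and oxygen, and the methoxy group ends up on a carbon of a new alkene.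

What does the top of the path look like? The optimised saddle point has a single imaginary frequency of 578i cm-1. The breaking bond starts with a C2-C8 distance of 1.57 Å at the reactant end of the path, and the calculation then has a C2-C8 distance of 2.08 Å at the transition state.

Bond orders are Wiberg bond orders in the IAO basis and charges are IAO charges, at B3LYP-D3(BJ)/def2-SVP. How far has the breaking bond gone, and where do the three other ring bonds stand? The saddle point shows C2-C8 with a bond order of 0.41 at the transition state. Beside it stand C2-C7 with a bond order of 1.35, C3-C8 with a bond order of 1.25 and C7-C3 with a bond order of 1.35. C2-C8 stands at 56% of its change in bond order.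

Does either of the two parting carbons take up charge as the ring opens? C2 has 0.35 e on C2 at the reactant end of the path and then 0.36 e on C2 at the transition state. C8 has 0.04 e on C8 at the reactant end of the path and then -0.01 e on C8 at the transition state.

Where does this point lie between reactant and product? The transition state is central, and the path has a single stage.

Now the height of the climb. The setting, unless another is named: electronic energy, ωB97M-V/def2-TZVP//B3LYP-D3(BJ)/def2-SVP, the gas phase; a barrier is measured from the minimum at the reactant end of the path. The calculation reaches a barrier in electronic energy above the minimum at the reactant end of the path at ωB97M-V/def2-TZVP//B3LYP-D3(BJ)/def2-SVP in the gas phase that comes to 25.1 kcal/mol.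

What happens to the climb once a continuum surrounds the molecule? The barrier, counted from the reactant at its lowest located minimum, rises by 1.4 kcal/mol on the way from the gas phase into the SMD (solvation model based on density) continuum model of acetonitrile, at B3LYP-D3(BJ)/def2-SVP, in electronic energy. For the other medium, the barrier, counted from the reactant at its lowest located minimum, moves by 1.0 kcal/mol, which counts as about the same, on the way from the gas phase into the SMD (solvation model based on density) continuum model of toluene, at B3LYP-D3(BJ)/def2-SVP, in electronic energy.

Where does the step end? The open chain closes the path with a reaction energy in electronic energy between the minima at the two ends of the path at ωB97M-V/def2-TZVP//B3LYP-D3(BJ)/def2-SVP in the gas phase that comes to 0.0 kcal/mol.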